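`COc1ccc([C:2]2=[CH:4][CH2:5][C:8](=[O:6])[CH2:1]2)cc1`

Study notes, carbon monoxide loss from a cyclic ketone. Start with what sits where. C8 is the carbonyl carbon, with O6 as its oxygen, and it is flanked by two methylene carbons, C1 and C5. C1 is bonded to C2, and C2 carries the para-methoxyphenyl group. C2 is double-bonded to C4, a ring carbon with one hydrogen, and C4 is bonded to C5. The ring as drawn has five atoms. The whole change is `COc1ccc([C:2]2=[CH:4][CH2:5][C:8](=[O:6])[CH2:1]2)cc1>>COc1ccc([C:2]([CH:4]=[CH2:5])=[CH2:1])cc1.[C-:8]#[O+:6]`.

Reading the drawing, C5-C8 breaks and C1-C8 breaks. C8 departs with O6, and that carbon-oxygen bond ends up as the triple bond of carbon monoxide. What stays behind is the diene `[CH2:5]=[CH:4][C:2](=[CH2:1])c1ccc(OC)cc1`. In it, C5-C4 rises to a double bond, C2-C1 rises to a double bond, and C4-C2 drops to a single bond.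

From the structures alone, the forecaster reasoned that the double bond between C2 and C4 could relay electrons from the two breaking bonds into the new diene. It concluded that the loss would run as one pericyclic event, with no discrete diradical. The aryl group on C2 would be the one feature telling the two breaking bonds apart. The forecaster argued, mistakenly, that character developing at C1 would spread into the double bond and the aryl ring, while character at C5 would be only allylic; in fact it is character at C5, not C1, that can spread into the aryl ring. On the forecaster's premise, C1-C8 should stretch earlier, with C5-C8 following in the same stage. Two sigma bonds would have to weaken substantially before any payoff from the diene and carbon monoxide, so the transition state should lie roughly midway. The forecaster also thought that aryl conjugation would lower the barrier somewhat.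

Now the path itself, and the conventions for it. Barriers are counted from the minimum at the reactant end of the path; unless something else is named they are given in electronic energy, in the gas phase, at B3LYP-D3(BJ)/def2-SVP. Also, the charges are IAO charges and the bond orders are of Wiberg's kind, in the IAO basis.

At the saddle point, look at the two ring bonds to C8: at 51% of the stretch of the path in which the bonds change the electronic energy at B3LYP-D3(BJ)/def2-SVP in the gas phase is 55.3 kcal/mol above the minimum at the reactant end of the path, with C5-C8 at 2.17 Å (bond order 0.38), C1-C8 at 2.07 Å (0.44).

The climb to that point comes out as a 55.3 kcal/mol barrier in electronic energy above the minimum at the reactant end of the path at B3LYP-D3(BJ)/def2-SVP in the gas phase. A second level of theory gives a 57.0 kcal/mol barrier in electronic energy above the minimum at the reactant end of the path at ωB97M-V/def2-TZVP//B3LYP-D3(BJ)/def2-SVP in the gas phase. On the height: the blind forecast of 44.0 kcal/mol for the barrier in electronic energy above the minimum at the reactant end of the path at B3LYP-D3(BJ)/def2-SVP in the gas phase was 11.3 kcal/mol too low.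

Where does the transition state lie on the path? The transition state comes at 51% of the stretch of the path in which the bonds change. The blind forecast that the transition state would be central holds: judged by how far the bond changes have come, the transition state is central.

Do the two breaking bonds change in one sweep or one after the other? C5-C8 reaches half of its change at 44% of the stretch of the path in which the bonds change, and C1-C8 reaches half of its change at 49% of that stretch. The blind forecast that C1-C8 would change before C5-C8 along the path has the numbers leaning against it: they put C5-C8 ahead, both here and at the saddle point, though not by enough on every measure for a firm call.

The next thing to look at is the same pair of distances toward the product end of the stretch, where the departing carbon monoxide comes into view: at 99% of the stretch of the path in which the bonds change the electronic energy at B3LYP-D3(BJ)/def2-SVP in the gas phase is 38.1 kcal/mol above the minimum at the reactant end of the path, with C5-C8 at 2.71 Å (bond order 0.05), C1-C8 at 2.65 Å (0.06).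

As for the shape of the whole profile, the blind forecast that the path would run in one stage holds: the path has a single stage.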